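On the alkene side of `[CH2:7]=[N+:9]=[N-:1].CO[C:4](C)=[CH2:6]>>CO[C@:4]1(C)[CH2:7][N:9]=[N:1][CH2:6]1`, C4 bears a methoxy group and a methyl group, and C6 is a methylene end with two hydrogens. The oxygen on C4 carries a methyl group of its own. On the other side stands diazomethane, a chain of three atoms: C7 carries two hydrogens and is doubly bonded to N9, and N9 is doubly bonded to the terminal N1. As drawn, N9 has a formal positive charge and N1 a formal negative one, and neither nitrogen bears a substituent. The two ends of that chain, C7 and N1, are the atoms that take up new bonds, and the two alkene carbons are their partners.

The product settles which end goes where. In it, C7 is attached to C4 and N1 is attached to C6, so the carbon of diazomethane meets the alkene carbon with the two groups, and the terminal nitrogen meets the methylene end. The product has a five-membered ring made up of C4, C7, N9, N1 and C6, and it carries no formal charges. C4 now holds the methoxy group, the methyl group, C7 and C6, and no hydrogen. C6 ends as a ring methylene between C4 and N1, and C7 as a ring methylene between C4 and N9. The N9-N1 link is drawn as a double bond on both sides of the arrow. Both new bonds belong to one reaction step, and at its saddle point the reacting atoms form a ring of five atoms. What remains is the height of the barrier of this step.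

No structure was relaxed in a solvent: each number there rests on single points at the gas-phase geometries and is set against the gas phase; energies are electronic, at B3LYP-D3(BJ)/def2-SVP, the barrier counted from the complex of the two partners; 0.5 kcal/mol or less counts as about the same. The calculation gives a barrier of 26.1 kcal/mol in the gas phase for this step. For acetonitrile, the conductor-like model lowers the barrier by 0.1 kcal/mol; SMD lowers it by 0.6 kcal/mol: the first counts as about the same as in the gas phase. For toluene, the conductor-like model lowers the barrier by 0.1 kcal/mol; SMD lowers it by 0.5 kcal/mol: both count as about the same as in the gas phase. In the conductor-like model the barrier comes out about the same in acetonitrile and in toluene: 0.0 kcal/mol apart. By charge is meant the IAO charge. The labelled atoms are C7, N9 and N1 of diazomethane and the alkene carbons C4 and C6: C7-C4 forms, N1-C6 forms, C7-N9 drops to a single bond and C4-C6 drops to a single bond. At the transition state the labelled atoms bear 0.36 e less charge, signs aside, than at the reactant end of the path. In every 100 steps computed alike whose labelled atoms bear over 0.10 e less charge, signs aside, at the transition state, acetonitrile in the conductor-like model lowers the barrier in 31, raises it in 33 and leaves it about the same in 36: this step belongs to the 36 with about the same barrier; in SMD acetonitrile lowers this step's barrier.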